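`CO[B:6](OC)[C@@H:5]1[CH:8]=[CH:9][CH:3]=[C:1]1CC#N`

Both molecules are built on a five-membered carbon ring with one saturated carbon, C5, and that carbon carries a boron atom, B6, with two methoxy groups. Going round the ring from C5, the atoms are C8, C9, C3 and C1, with double bonds drawn at C8-C9 and C3-C1. The group that varies sits on C1: a cyanomethyl group in one member, a 4-pyridyl group in the other. The cyanomethyl member, drawn with labels on the reacting atoms, runs `CO[B:6](OC)[C@@H:5]1[CH:8]=[CH:9][CH:3]=[C:1]1CC#N>>CO[B:6](OC)[C@H:8]1[CH:5]=[C:1](CC#N)[CH:3]=[CH:9]1`. Boron moves from C5 to its ring neighbour C8: B6-C8 forms and B6-C5 breaks. In the ring, C5-C1 and C9-C3 rise to double bonds, while C8-C9 and C3-C1 drop to single bonds. C1 gains no bond to boron and loses none. It stands next to C5, the carbon that boron leaves, and two bonds away from C8, the carbon that boron reaches. The 4-pyridyl ring is joined to C1 directly, whereas the cyano group is separated from C1 by a methylene carbon.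

From these structures the forecaster pictured C1, C3 and C9 as a fragment that would carry a partial negative charge at the transition state. The forecaster reasoned that the pyridyl ring on C1 could accept that charge through its pi system. It expected this to favour the transition state over the reactant. The forecaster reasoned that the methylene carbon would insulate the cyano group from the ring and that its inductive pull would act alike in reactant and transition state. The forecaster concluded that the 4-pyridyl member would have the lower barrier and guessed a size for the gap between the two.

Unless the sentence names something else, read every energy as electronic energy at ωB97M-V/def2-TZVP on geometries from B3LYP-D3(BJ)/def2-SVP in the gas phase and every barrier as measured from the reactant at its lowest located minimum. The blind forecast that the 4-pyridyl member would have the lower barrier holds: the barrier in electronic energy above the reactant at its lowest located minimum at ωB97M-V/def2-TZVP//B3LYP-D3(BJ)/def2-SVP in the gas phase for the cyanomethyl member, 15.7 kcal/mol, is higher than that for the 4-pyridyl member, 14.4 kcal/mol. Going from the 4-pyridyl group to the cyanomethyl group on C1, the barrier in electronic energy above the reactant at its lowest located minimum at ωB97M-V/def2-TZVP//B3LYP-D3(BJ)/def2-SVP in the gas phase of the cyanomethyl member lies 1.3 kcal/mol above that of the 4-pyridyl member. For the size of that difference, the blind forecast of 2.0 kcal/mol for the gap by which the 4-pyridyl member would lie below the other, both barriers taken in electronic energy above the reactant at its lowest located minimum at ωB97M-V/def2-TZVP//B3LYP-D3(BJ)/def2-SVP in the gas phase, came out 0.7 kcal/mol too large, which counts as a hit.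

The transition states come next, and the bond at the carbon beside the varied group is B6-C5, read here with B6-C8. B6-C8 at the transition state of the 4-pyridyl member, 1.80 Å, and B6-C5, 1.83 Å, are about the same. For the other group, B6-C8 at the transition state of the cyanomethyl member, 1.83 Å, and B6-C5, 1.82 Å, are about the same. Bond orders are Wiberg bond orders in the IAO basis, at B3LYP-D3(BJ)/def2-SVP. The two members are about the same in the B6-C5 distance, the mean share of their change in bond order that the two forming and breaking bonds have made and the synchronicity, all at the transition state. As for the position on the path, the transition state is central in both members. Where the step ends is a further question: the reaction energy in electronic energy between the reactant and the product, each at its lowest located minimum at ωB97M-V/def2-TZVP//B3LYP-D3(BJ)/def2-SVP in the gas phase for the 4-pyridyl member, 2.4 kcal/mol, and that for the cyanomethyl member, 1.6 kcal/mol, are about the same. Last come the two barriers once more: the barrier in electronic energy above the reactant at its lowest located minimum at B3LYP-D3(BJ)/def2-SVP in the gas phase for the 4-pyridyl member, 14.8 kcal/mol, is lower than that for the cyanomethyl member, 16.0 kcal/mol.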